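Start with the reaction as drawn, and look at the groups on its reacting atoms: `COC(=O)c1ccc([C@@H:8]2[CH:1]=[CH:5][CH2:4][S@@:9](=O)[O:2]2)cc1>>COC(=O)c1ccc(/[CH:8]=[CH:1]/[CH:5]=[CH2:4])cc1.O=[S:9]=[O:2]`. As drawn, from left to right, this step is a retro-hetero-Diels-Alder loss of sulfur dioxide from a sultine to a diene.

What sits on C8, then? One hydrogen and a benzene ring, and that ring carries a methyl ester group at the position opposite C8. C8 is also bonded to O2 and to C1. Along the ring from C8 come C1 and C5, each with one hydrogen, joined by the double bond of the sultine. C4 is a methylene carbon with two hydrogens, and it is bonded to S9. And S9? It bears C4, O2 and a second oxygen, unlabelled, drawn double-bonded to sulfur. Count round the ring of the sultine and you get six atoms: C8, C1, C5, C4, S9, O2. C8 and S9 are both stereocentres as drawn.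

Which bonds change? Two bonds break: C4-S9 and C8-O2. Those two join the sulfur unit to the carbon chain, so the ring opens and two molecules result. C4-C5 rises to a double bond, C1-C8 rises to a double bond, and C5-C1 drops to a single bond. O2-S9 rises to a double bond. What is new in the products? The four carbons form an open chain with two double bonds, C8 keeps its aryl group and one hydrogen, C1-C8 is drawn trans, and C4 is a methylene end. S9 now stands in sulfur dioxide, double-bonded to both its oxygens.

Geometries from B3LYP-D3(BJ)/def2-SVP; on them electronic energies in the gas phase, barriers from the reactant at its lowest located minimum. From B3LYP-D3(BJ)/def2-SVP to ωB97M-V/def2-TZVP this step's barrier goes from 15.7 kcal/mol to 21.3 kcal/mol: by +5.6 kcal/mol. For that change the class's median is +5.3 kcal/mol over 82 steps computed alike; eight of ten lie between +3.5 kcal/mol and +8.0 kcal/mol; this step lies inside that span. For a next step of this class computed alike: add the class's median to the barrier at B3LYP-D3(BJ)/def2-SVP and allow for 2.7 kcal/mol: in eight of ten or more of these steps the sum lay that near the barrier at ωB97M-V/def2-TZVP. On this step itself 15.7 kcal/mol with the median added gives 21.0 kcal/mol, 0.3 kcal/mol from the 21.3 kcal/mol at ωB97M-V/def2-TZVP: within that allowance; without the median added the miss is 5.6 kcal/mol; this step is itself among the 82 steps counted.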